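`CCC(=O)[C@H:7]([CH:4]=[CH2:3])[N+:6](C)(C)[O-:9]`

One bond has to be made, C3-O9, and one has to be broken, C7-N6, in `CCC(=O)[C@H:7]([CH:4]=[CH2:3])[N+:6](C)(C)[O-:9]>>CCC(=O)/[CH:7]=[CH:4]\[CH2:3][O:9][N:6](C)C`. The step drawn here, read from left to right, is a [2,3]-Meisenheimer rearrangement of an allylic amine oxide. The reactant is an amine oxide. N6 carries a formal positive charge and four bonds: to two methyl groups, to O9 and to C7. O9 carries the formal negative charge and has no other partner, so the molecule as a whole is neutral. C7 is a stereocentre with four different neighbours: N6, one hydrogen, C4 of a vinyl group, and the carbonyl carbon of a propanoyl group. In that vinyl group, C4 bears one hydrogen and is doubly bonded to C3, a methylene end. O9 and C3 are the two ends of the chain O9, N6, C7, C4, C3. In the product, the new C3-O9 bond makes C3 a methylene between C4 and oxygen, and C3-C4 drops to a single bond. C4-C7 rises to a double bond, drawn cis, with C3 and the carbonyl carbon on the same side. N6 is now neutral and bears two methyl groups and O9, and C7 bears the carbonyl group and one hydrogen. The geometries come from B3LYP-D3(BJ)/def2-SVP; the barriers, electronic energies in the gas phase, count from the reactant at its lowest located minimum. This step's barrier reads 18.8 kcal/mol at M06-2X/def2-TZVP and 18.5 kcal/mol at ωB97M-V/def2-TZVP, a move by -0.3 kcal/mol. That move has a median of -1.5 kcal/mol in its class (91 steps computed alike) and runs from -1.9 kcal/mol to +0.1 kcal/mol in eight of ten: this step lies inside that span. The median move of the class, -1.5 kcal/mol, falls short of the allowance in size, so the allowance weighs more; take the barrier at M06-2X/def2-TZVP of a next step computed alike and add the median of its class; the barrier at ωB97M-V/def2-TZVP should lie within 1.6 kcal/mol of that: eight of ten or more of the counted steps lay inside. This step's own two misses: 0.3 kcal/mol with nothing added, 1.2 kcal/mol with the median added (17.3 kcal/mol against 18.5 kcal/mol); the second is within the allowance; for this one step adding the median widens the miss. This step is itself among the 91 steps counted.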